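`CC[CH:5]=[C:2]=O.CC(C)(C)[CH:1]=[C:4]=O`

Both reactions start from the same molecule, the ketene `CC[CH:5]=[C:2]=O`, and both end in a ring of four carbons with two carbonyl groups. The partner is a ketene in each case as well, with C4 as its carbonyl carbon and C1 as its other end. In each reaction C5-C4 forms, C2-C1 forms, C5-C2 drops to a single bond and C1-C4 drops to a single bond.

One thing differs, the group on C1: a tert-butyl group in `CC(C)(C)[CH:1]=[C:4]=O`, a fluoro group in `O=[C:4]=[CH:1]F`. That group sits directly on an atom that gains a bond, and its neighbour C4 gains a bond as well. What has to be known? How high is the barrier with each group, how far has each new bond come at the transition state, and where does the step end?

The energies come first, and an energy means little until its terms are settled: the level is ωB97M-V/def2-TZVP//B3LYP-D3(BJ)/def2-SVP in the gas phase and the energies are given in electronic energy, unless something else is named; a barrier is counted from the separated molecules. Across the pair, going from the tert-butyl member to the fluoro member lowers the barrier in electronic energy above the separated molecules at ωB97M-V/def2-TZVP//B3LYP-D3(BJ)/def2-SVP in the gas phase by 10.7 kcal/mol, from 18.0 kcal/mol to 7.3 kcal/mol.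

A barrier is a single number for a whole step. Each transition state has to be examined bond by bond, and for that, by bond order is meant the Wiberg bond order in the IAO basis, at B3LYP-D3(BJ)/def2-SVP. The bond to ask about at the outset is the one on the changed atom. How far has C2-C1 come in each member? In the calculation, the share of its change in bond order that C2-C1 has made at the transition state of the fluoro member, 9%, is smaller than that at the transition state of the tert-butyl member, 15%. What of C5-C4, the new bond at the neighbour of C1? Here the share of its change in bond order that C5-C4 has made at the transition state of the fluoro member, 57%, is smaller than that at the transition state of the tert-butyl member, 71%.

Those are two bonds across two members, and a careful reader also wants each member on its own. Which of the two new bonds has come further within one transition state? The optimised structures settle it: at the transition state of the tert-butyl member, C2-C1 is less advanced than C5-C4, and at the transition state of the fluoro member, C2-C1 is less advanced than C5-C4.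

What of the two bonds as a pair? Computed over both, the mean share of their change in bond order that the two forming bonds have made at the transition state of the tert-butyl member, 43%, is larger than that at the transition state of the fluoro member, 33%. How evenly do they change? For this measure, the synchronicity at the transition state of the fluoro member, 0.26, is smaller than that at the transition state of the tert-butyl member, 0.34. Where does each transition state stand on the way from the reactants to the product? The calculation places them like this: the transition state of the tert-butyl member is central, and the transition state of the fluoro member is early.

Where does the step end? For the two products, the reaction energy in electronic energy between the separate, relaxed molecules of the two sides at ωB97M-V/def2-TZVP//B3LYP-D3(BJ)/def2-SVP in the gas phase for the fluoro member, -36.9 kcal/mol, is lower than that for the tert-butyl member, -30.7 kcal/mol.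

Does the barrier go with how far C5-C4 has come at the transition state?

In this pair the lower barrier in electronic energy above the separated molecules at ωB97M-V/def2-TZVP//B3LYP-D3(BJ)/def2-SVP in the gas phase goes with the smaller share of its change in bond order that C5-C4 has made at the transition state.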